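Two bonds have to be made here, and we read them off the labels in `COC[C:9]#[N+:7][S-:5].C/[N:8]=[CH:3]/CC(F)(F)F>>COC[C:9]1=[N:7][S:5][N:8](C)[C@H:3]1CC(F)(F)F`. C9-C3 forms and S5-N8 forms. C3-N8 drops to a single bond. C9-N7, drawn triple on the left, stands double on the right. The five atoms C9, N7, S5, N8 and C3 end up in one ring in the drawn product, and the formal charges on N7 and S5 are gone.

The step drawn here, read from left to right, is a 1,3-dipolar cycloaddition of a nitrile sulfide to an imine. This way round is one of two ways in which these two partners could add; calculation alone does not settle which way such partners take in an experiment.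

Two questions go on the board. How high is the saddle point between these partners, and how far does that number differ from one level to another? The saddle point and the minima on both sides are optimised at B3LYP-D3(BJ)/def2-SVP; every other level we write up is a single point on those geometries. Energies are given in electronic energy at B3LYP-D3(BJ)/def2-SVP in the gas phase and a barrier is counted from the separated molecules, unless something else is named. We start the column with an 8.9 kcal/mol barrier at B3LYP-D3(BJ)/def2-SVP in the gas phase, in electronic energy, above the separated molecules. Beside it goes a reaction energy of -31.4 kcal/mol at B3LYP-D3(BJ)/def2-SVP in the gas phase, in electronic energy, between the separate, relaxed molecules of the two sides.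

Now we change the basis set alone. What does B3LYP-D3(BJ)/def2-TZVP make of this saddle point? On those geometries the entry is a 13.1 kcal/mol barrier at B3LYP-D3(BJ)/def2-TZVP//B3LYP-D3(BJ)/def2-SVP in the gas phase, in electronic energy, above the separated molecules. For the two sides we note a reaction energy of -27.8 kcal/mol at B3LYP-D3(BJ)/def2-TZVP//B3LYP-D3(BJ)/def2-SVP in the gas phase, in electronic energy, between the separate, relaxed molecules of the two sides. Set against B3LYP-D3(BJ)/def2-SVP, B3LYP-D3(BJ)/def2-TZVP//B3LYP-D3(BJ)/def2-SVP raises the barrier, counted from the separated molecules, by 4.2 kcal/mol; both barriers are in electronic energy in the gas phase.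

Next we write up M06-2X/6-31G(d). What stands there for the saddle point? The column takes a 14.8 kcal/mol barrier at M06-2X/6-31G(d)//B3LYP-D3(BJ)/def2-SVP in the gas phase, in electronic energy, above the separated molecules. Its partner entry is a reaction energy of -35.2 kcal/mol at M06-2X/6-31G(d)//B3LYP-D3(BJ)/def2-SVP in the gas phase, in electronic energy, between the separate, relaxed molecules of the two sides. Set against B3LYP-D3(BJ)/def2-SVP, M06-2X/6-31G(d)//B3LYP-D3(BJ)/def2-SVP raises the barrier, counted from the separated molecules, by 5.9 kcal/mol; both barriers are in electronic energy in the gas phase.

Now the basis set alone changes again, to M06-2X/def2-TZVP. Here we write down a 17.5 kcal/mol barrier at M06-2X/def2-TZVP//B3LYP-D3(BJ)/def2-SVP in the gas phase, in electronic energy, above the separated molecules. The two sides stand apart by a reaction energy of -33.2 kcal/mol at M06-2X/def2-TZVP//B3LYP-D3(BJ)/def2-SVP in the gas phase, in electronic energy, between the separate, relaxed molecules of the two sides. Set against B3LYP-D3(BJ)/def2-SVP, M06-2X/def2-TZVP//B3LYP-D3(BJ)/def2-SVP raises the barrier, counted from the separated molecules, by 8.6 kcal/mol; both barriers are in electronic energy in the gas phase.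

Two levels remain, and we take ωB97M-V/def2-TZVP next. How high does the saddle point stand there? Its entry is a 15.6 kcal/mol barrier at ωB97M-V/def2-TZVP//B3LYP-D3(BJ)/def2-SVP in the gas phase, in electronic energy, above the separated molecules. For the two sides we add a reaction energy of -38.7 kcal/mol at ωB97M-V/def2-TZVP//B3LYP-D3(BJ)/def2-SVP in the gas phase, in electronic energy, between the separate, relaxed molecules of the two sides. Set against B3LYP-D3(BJ)/def2-SVP, ωB97M-V/def2-TZVP//B3LYP-D3(BJ)/def2-SVP raises the barrier, counted from the separated molecules, by 6.7 kcal/mol; both barriers are in electronic energy in the gas phase.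

And the remaining one, ωB97X-D/def2-TZVP: what stands in its row? That row opens with a 17.4 kcal/mol barrier at ωB97X-D/def2-TZVP//B3LYP-D3(BJ)/def2-SVP in the gas phase, in electronic energy, above the separated molecules. Beside it we write a reaction energy of -34.5 kcal/mol at ωB97X-D/def2-TZVP//B3LYP-D3(BJ)/def2-SVP in the gas phase, in electronic energy, between the separate, relaxed molecules of the two sides. Set against B3LYP-D3(BJ)/def2-SVP, ωB97X-D/def2-TZVP//B3LYP-D3(BJ)/def2-SVP raises the barrier, counted from the separated molecules, by 8.5 kcal/mol; both barriers are in electronic energy in the gas phase.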